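The forecaster thought the structures alone would tell how this step goes. I look at them too: `N#CC[N:9]=[N+:6]=[N-:5].COC(=O)O[CH:3]=[C:4](C)C>>COC(=O)O[C@@H:3]1[N:9](CC#N)[N:6]=[N:5][C:4]1(C)C`.

As drawn, from left to right, this step is a 1,3-dipolar cycloaddition of an azide to an alkene.

Partner A is `N#CC[N:9]=[N+:6]=[N-:5]`, which bears N5, N6 and N9, and partner B is `COC(=O)O[CH:3]=[C:4](C)C`, which bears C3 and C4.

I read the drawing atom by atom. N9 carries a cyanomethyl group. N9, N6 and N5 make a chain, and N5 is its free end. C3 carries one hydrogen and the oxygen of the carbonate group. C4 carries two methyl groups. Two bonds form: N9-C3 and N5-C4. C3-C4 drops to a single bond, and N9-N6 drops to a single bond. The product ring holds five atoms: N9, N6, N5, C4 and C3. That much I can commit to from the drawing.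

Now the forecast. The forecaster reasoned that the oxygen on C3 would push density onto C4. It reasoned that C4 would be the nucleophilic carbon and that C3 would tolerate positive character best. The forecaster judged N5 to be the electrophilic end of the azide. The cyano group should make N5 more electrophilic still, by withdrawing density through N9. The main flow of density should then run from C4 into N5. N5-C4 should be the more advanced forming bond, and N9-C3 should stand noticeably longer.

The barrier came next. Donation from the oxygen and withdrawal by the cyano group should narrow the frontier gap and pull the barrier down. The carbonate was thought to be a weaker donor than a simple ether. The two methyl groups on C4 should keep the barrier from dropping further. The forecaster inferred one figure for the barrier from these effects.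

Last came the look of the transition state. Both forming bonds should stay outside bonding distance, and the alkene should be only partly pyramidalized. The forecaster concluded that the transition state would be central.

Now I turn to the calculation. Does the path pause anywhere? The path runs in one stage, and the saddle point has a single imaginary frequency of 346i cm-1.

Then the energies. I fix the convention: what follows is electronic energy at ωB97M-V/def2-TZVP on geometries from B3LYP-D3(BJ)/def2-SVP in the gas phase, with each barrier counted from the separated molecules, wherever nothing else is named.

How high is the climb? A first figure is a barrier of 8.7 kcal/mol at B3LYP-D3(BJ)/def2-SVP in the gas phase, in electronic energy, above the separated molecules.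

The figure I work with is a barrier of 16.2 kcal/mol at ωB97M-V/def2-TZVP//B3LYP-D3(BJ)/def2-SVP in the gas phase, in electronic energy, above the separated molecules.

The blind forecast of 17.5 kcal/mol for the barrier in electronic energy above the separated molecules at ωB97M-V/def2-TZVP//B3LYP-D3(BJ)/def2-SVP in the gas phase lies 1.3 kcal/mol over the calculated value and counts as a hit.

Past the saddle point lies the product, and the step as a whole comes to a -39.6 kcal/mol reaction energy at ωB97M-V/def2-TZVP//B3LYP-D3(BJ)/def2-SVP in the gas phase, in electronic energy, between the separate, relaxed molecules of the two sides.

I go back to the saddle point and ask what the climb is made of. Partner A bears an electronic distortion energy of partner A of 24.1 kcal/mol at B3LYP-D3(BJ)/def2-SVP in the gas phase.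

Partner B bears an electronic distortion energy of partner B of 9.9 kcal/mol at B3LYP-D3(BJ)/def2-SVP in the gas phase.

Against those stands an electronic interaction energy of -25.4 kcal/mol between the two distorted partners at the transition state at B3LYP-D3(BJ)/def2-SVP in the gas phase.

Next I put the frontier orbitals side by side. Partner A has the HOMO of partner A at -7.9 eV at B3LYP-D3(BJ)/def2-SVP and the LUMO of partner A at -1.6 eV at B3LYP-D3(BJ)/def2-SVP. Partner B has the HOMO of partner B at -6.4 eV at B3LYP-D3(BJ)/def2-SVP and the LUMO of partner B at 0.2 eV at B3LYP-D3(BJ)/def2-SVP. The gap from the HOMO of partner B to the LUMO of partner A at B3LYP-D3(BJ)/def2-SVP, 4.8 eV, is smaller than the gap from the HOMO of partner A to the LUMO of partner B at B3LYP-D3(BJ)/def2-SVP, 8.1 eV.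

Now the geometry, one bond at a time. I take the bond closing at C3. The optimised structure has N9-C3 at 2.22 Å at the transition state, and the product ring has N9-C3 at 1.44 Å at the product end of the path.

The blind forecast of 2.38 Å for N9-C3 at the transition state is 0.16 Å longer than the calculated value.

Then the bond closing at C4. The saddle point has N5-C4 at 2.09 Å, and the product ring has N5-C4 at 1.50 Å at the product end of the path.

The blind forecast of 2.18 Å for N5-C4 at the transition state is 0.09 Å longer than the calculated value and counts as a hit.

Lengths alone leave me short of the electrons, so I need charges and bond orders. Here charges are IAO charges and bond orders are Wiberg bond orders in the IAO basis, at B3LYP-D3(BJ)/def2-SVP.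

How much charge has moved between the partners? Partner A has taken up 0.16 e of charge at the transition state, and partner B has given up 0.16 e of charge at the transition state.

What do the bonds carry at that point? The forming pair has an N9-C3 bond order of 0.28 at the transition state and an N5-C4 bond order of 0.37. The bonds of the starting molecules have an N9-N6 bond order of 1.39, a C3-C4 bond order of 1.44 and an N6-N5 bond order of 2.06.

How far have the forming bonds come? N9-C3 has covered 28% of the way to its product bond order, and N5-C4 has covered 39% of the way to its product bond order. The two forming bonds have made 33% of their change in bond order on average, with a synchronicity of 0.84 at the transition state.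

On the look of the saddle point, the blind forecast that the transition state would be central does not hold: the transition state is early.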